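Student: How much does the barrier for opening this sulfur ring depend on the level of theory?

Tutor: Let us start from the structures, and the step as drawn is `C1CC1[C:6]1=[CH:5][CH:7]=[CH:9][CH2:4][S:2]1>>C1CC1[C:6](=[S:2])/[CH:5]=[CH:7]\[CH:9]=[CH2:4]`. On the left, S2 sits in a six-membered ring and is bonded to C6 and C4. C6 carries the cyclopropyl group, and its ring neighbours are S2 and C5. C4 is the saturated ring carbon, a methylene group between S2 and C9. The remaining ring atoms, C5, C7 and C9, each carry one hydrogen. The ring's double bonds are C5-C6 and C9-C7. On the right the ring is gone: S2-C4 breaks, S2-C6 rises to a double bond, C4-C9 rises to a double bond and C7-C5 rises to a double bond. C5-C6 drops to a single bond, and C9-C7 drops to a single bond. The cyclopropyl group stays on C6 in the open chain.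

The step drawn here, read from left to right, is a six-electron ring opening of a 2H-thiopyran, in which the bond from sulfur to the saturated ring carbon breaks, to an open-chain thiocarbonyl compound with a cis middle double bond.

That leaves two open questions. How high does the saddle point of this step stand above the reactant? And how far does that number differ from one level of theory to the next?

The saddle point and the minima on both sides were optimised at B3LYP-D3(BJ)/def2-SVP. Every other level is a single point on those structures. The setting, unless another is named: electronic energy, B3LYP-D3(BJ)/def2-SVP, the gas phase, with a barrier measured from the reactant at its lowest located minimum.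

Let us take the shifts ahead of the barriers. Two of the other levels share one basis set and differ in functional, and we begin with those two. Set against B3LYP-D3(BJ)/def2-SVP, M06-2X/6-311+G(d,p)//B3LYP-D3(BJ)/def2-SVP raises the barrier, counted from the reactant at its lowest located minimum, by 5.3 kcal/mol; both barriers are in electronic energy in the gas phase. Now keep that basis set and take the next functional. Set against B3LYP-D3(BJ)/def2-SVP, ωB97X-D/6-311+G(d,p)//B3LYP-D3(BJ)/def2-SVP raises the barrier, counted from the reactant at its lowest located minimum, by 5.5 kcal/mol; both barriers are in electronic energy in the gas phase. One level remains, and it has the basis set of the geometry's own level. Set against B3LYP-D3(BJ)/def2-SVP, ωB97X-D/def2-SVP//B3LYP-D3(BJ)/def2-SVP raises the barrier, counted from the reactant at its lowest located minimum, by 6.0 kcal/mol; both barriers are in electronic energy in the gas phase.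

Now to the barriers themselves, in the same order of levels. Level after level on the same structures (the saddle point and the minima on both sides, from B3LYP-D3(BJ)/def2-SVP), the barrier in electronic energy above the reactant at its lowest located minimum in the gas phase reads 24.0 kcal/mol at B3LYP-D3(BJ)/def2-SVP, 29.3 kcal/mol at M06-2X/6-311+G(d,p), 29.5 kcal/mol at ωB97X-D/6-311+G(d,p) and 30.0 kcal/mol at ωB97X-D/def2-SVP.

What about the two ends of the step, the reactant and the open-chain product? The geometry's own level comes first, with a reaction energy that comes to 11.9 kcal/mol in electronic energy between the reactant and the product, each at its lowest located minimum at B3LYP-D3(BJ)/def2-SVP in the gas phase. The calculation then arrives at a reaction energy that comes to 15.8 kcal/mol in electronic energy between the reactant and the product, each at its lowest located minimum at M06-2X/6-311+G(d,p)//B3LYP-D3(BJ)/def2-SVP in the gas phase. Next stands a reaction energy that comes to 15.3 kcal/mol in electronic energy between the reactant and the product, each at its lowest located minimum at ωB97X-D/6-311+G(d,p)//B3LYP-D3(BJ)/def2-SVP in the gas phase. The end of the same order brings a reaction energy that comes to 16.2 kcal/mol in electronic energy between the reactant and the product, each at its lowest located minimum at ωB97X-D/def2-SVP//B3LYP-D3(BJ)/def2-SVP in the gas phase.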